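Look first at what the forecaster could see, and at what it could not. You and it share the same view: the structures and the list of bonds that change. Neither of you has a single number from the calculation at this stage. Here is the reaction as drawn: `C(CC)[C@@H](C)n1c(nc2c(-c3cc[c:9]([Cl:7])nc3C)ccnc12)CC.C[S-:5]>>n1c(C)c(cc[c:9]1[S:5]C)-c1c2nc(n([C@H](C)CCC)c2ncc1)CC.[Cl-:7]`. What must change? C9-S5 forms and C9-Cl7 breaks. C9 bears Cl7 and is bonded to the ring nitrogen. What happens here is an attack by an anionic nucleophile at a halogen-bearing aromatic carbon.

What would you make of that from the drawing alone? The forecaster reasoned that the ring nitrogen beside C9 could carry much of the incoming negative charge. It expected a clearly exothermic step because chloride should hold its charge better than the thiolate. The forecaster inferred a somewhat early transition state with respect to the leaving group. It concluded that the carbon-chlorine bond should be stretched only moderately. It thought the forming bond C9-S5 should be long compared with its final value.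

And the barrier? The forecaster argued that contacts between the anion and ring hydrogens would have to be paid back. It also expected a cost from the ring's loss of its aromatic character. The forecaster judged the thiolate a modest nucleophile toward carbon, while a localised anion should be reactive.

Now turn to the calculation. OrbMol v2 (a neural network potential) provided coordinates and energies. Numbers mean gas-phase free energy (low modes after Grimme, 298 K, 1 atm), counted from the two partners' complex.

How high is the climb? The calculation finds a barrier of 16.3 kcal/mol. The blind forecast of 16.0 kcal/mol for the barrier came out 0.3 kcal/mol too low. One conformer and arrangement of the partners was followed, and a lower one may exist.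

Next, the look of the saddle point. GFN2-xTB gave charges and Wiberg bond orders. Take the bond orders: you find a C9-S5 bond order of 0.31 in the transition state beside a C9-Cl7 bond order of 0.91. Which way has charge moved between the two reacting species? The methanethiolate has given up electron density at the transition state, and the substrate has taken up electron density at the saddle point.

What about the distances? On the sulfur side, the computed structures show C9-S5 at 1.77 Å at the path's end and C9-S5 at 2.50 Å at the transition state. The forecast of 2.20 Å for C9-S5 lay 0.30 Å too short. On the chlorine side you read C9-Cl7 at 1.76 Å at the path's reactant end, next to C9-Cl7 at 1.78 Å in the transition structure. The guess of 2.10 Å for C9-Cl7 came out 0.32 Å too long. The potential aims to copy ωB97M-V in def2-TZVPD. The energy of the saddle point was lowered by three tenths of a kcal/mol, to agree with DFT on similar steps.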